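The step under discussion is drawn as `C[C:5](=[O:8])[CH2:7][C:2]#N.[OH2:4]>>C[C:5]([OH:8])([C:2]#N)[CH2:7][OH:4]`.

A carbon-carbon bond forms, a carbon-oxygen bond forms, a hydrogen-oxygen bond forms, a carbon-carbon bond breaks, a hydrogen-oxygen bond breaks and a carbon-oxygen double bond becomes a single bond: this step and the other members of its class, steps that start from two molecules, taken from a public data set and computed anew, share this pattern of bonds. Of a structure only the changing bonds, and which of them have an atom in common, decide on membership; 10 non-hydrogen atoms is the largest member's size.

C5-C2 forms between the carbonyl carbon and the nitrile carbon, C7-O4 forms between the methylene carbon and the water oxygen, and O8-H4 forms between the carbonyl oxygen and a water hydrogen. C7-C2 breaks, which parts the cyano group from the methylene carbon, and O4-H4 breaks within the water molecule. C5-O8 drops to a single bond. The organic reactant is a ketone that also carries a nitrile: its carbonyl carbon C5 bears a methyl group, the oxygen O8 and the methylene carbon C7, and C7 bears two hydrogens and the nitrile carbon C2, which is triply bonded to nitrogen. The other reactant is water, in which O4 bears H4 and a second hydrogen. At the saddle point the reacting atoms form a ring of six atoms. The product is a nitrile with two hydroxyl groups: C5 now bears the cyano group through C2 and a hydroxyl group with O8 and H4, and C7 now bears a hydroxyl group through O4.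

Barriers from the separated molecules, in electronic energy, in the gas phase, on geometries optimised at B3LYP-D3(BJ)/def2-SVP. At M06-2X/def2-TZVP this step's barrier is 78.1 kcal/mol, at ωB97M-V/def2-TZVP 76.8 kcal/mol: a move by -1.3 kcal/mol. Eight of ten of the 33 steps of its class computed alike show a move between -0.8 kcal/mol and +0.6 kcal/mol, with a median of -0.2 kcal/mol: this step lies under the lower end of that span. A small median move, -0.2 kcal/mol: the allowance is what to mind; take the barrier at M06-2X/def2-TZVP of a next step computed alike and add the median of its class; the barrier at ωB97M-V/def2-TZVP should lie within 0.8 kcal/mol of that: the sum lay that near in eight of ten or more of the steps counted. Left as it stands, this step's 78.1 kcal/mol at M06-2X/def2-TZVP lies 1.3 kcal/mol from its barrier at ωB97M-V/def2-TZVP; with the median added the sum reads 77.9 kcal/mol and misses by 1.1 kcal/mol: outside the allowance. The 33 steps counted include this step.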